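A: Start with the drawing, `C[C@@]1(O)C[N:9]2C[C@@H:5]12`. N9 and C5 are directly bonded, and with one methylene carbon they make a three-membered ring. The same two atoms belong to a four-membered ring that also holds a second methylene carbon and the carbon bearing the methyl and hydroxyl groups. That carbon is bonded to C5. C5 carries H5, and N9 carries three carbon substituents.

B: And the product?

A: The product is drawn as `C[C@@]1(O)C[NH+:9]2C[C-:5]12`. The skeleton is unchanged. C5-H5 breaks and N9-H5 forms, so the drawing puts a negative formal charge on C5 and a positive one on N9. The three reacting atoms form a ring of three atoms at the transition state.

B: What would one expect from the structures alone?

A: The forecaster reasoned that the hydrogen would have to cross a single bond through a tight three-centre arrangement with poor overlap. It reasoned that such a shift should be costly. The forecaster argued that adjacent opposite charges without a surrounding medium should make the product a high-energy species, so the barrier was expected to sit somewhat above that product.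

B: And the place of the transition state?

A: The forecaster reasoned that a strongly uphill step should have a late transition state. It thought that C5-H5 would be largely stretched while N9-H5 would still be forming, so C5-H5 was expected to change before N9-H5. The transfer and the shift of charge should come as a single motion, in one stage.

B: Then walk the path. Conventions, please.

A: For the energies, barriers are counted from the minimum at the reactant end of the path; unless something else is named they are given in electronic energy, in the gas phase, at B3LYP-D3(BJ)/def2-SVP. For the bonding measures, the charges are IAO charges and the bond orders are of Wiberg's kind, in the IAO basis.

B: Where does H5 stand on the reactant side of the summit?

A: Look at both distances to H5: at 26% of the stretch of the path in which the bonds change the electronic energy at B3LYP-D3(BJ)/def2-SVP in the gas phase is 51.7 kcal/mol above the minimum at the reactant end of the path, with N9-H5 at 1.45 Å (bond order 0.19), C5-H5 at 1.19 Å (0.72).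

B: How high is the summit?

A: The calculation gives a 57.7 kcal/mol barrier in electronic energy above the minimum at the reactant end of the path at B3LYP-D3(BJ)/def2-SVP in the gas phase. A second level on the same geometries gives a 56.6 kcal/mol barrier in electronic energy above the minimum at the reactant end of the path at ωB97M-V/def2-TZVP//B3LYP-D3(BJ)/def2-SVP in the gas phase.

B: How does that compare with the estimate?

A: On the height, the blind forecast of 62.0 kcal/mol for the barrier in electronic energy above the minimum at the reactant end of the path at B3LYP-D3(BJ)/def2-SVP in the gas phase came out 4.3 kcal/mol too high.

B: Where does the summit lie among the bond changes?

A: In the calculation the transition state comes at 47% of the stretch of the path in which the bonds change. On the position, the blind forecast that the transition state would be late does not hold: judged by how far the bond changes have come, the transition state is central.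

B: Now the far side. What should I look at?

A: Again the two contacts of H5, and the energy with them: at 76% of the stretch of the path in which the bonds change the electronic energy at B3LYP-D3(BJ)/def2-SVP in the gas phase is 51.9 kcal/mol above the minimum at the reactant end of the path, with N9-H5 at 1.06 Å (bond order 0.74), C5-H5 at 1.63 Å (0.14).

B: Do the two bonds change in some sequence?

A: The calculation finds that C5-H5 is half changed at 45% of the stretch of the path in which the bonds change, and that N9-H5 is half changed at 48% of that stretch. On the sequence, the blind forecast that C5-H5 would change before N9-H5 along the path stays open: the calculation does not settle it.

B: And the form of the path as a whole?

A: On that, the forecast that the path would run in one stage holds: along the path the bonds change in one stage.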